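Problem. For the rearrangement `O=[CH:5][C@:4]1(O)C[NH:9]1>>O=[C:5]1[NH:9]C[C@@H:4]1O`, how high is the barrier, and where between reactant and product does the transition state stand? The convention for the answer is this: barriers are counted from the reactant as the data set optimised it; unless something else is named they are given in electronic energy, in the gas phase, at B97-D3/def2-mSVP. The data set of Grambow, Pattanaik and Green reports no path followed down from this saddle point; it checked that the motion of the imaginary mode fits the bonds that change; the energies at B97-D3/def2-mSVP are the set's, and the bond orders, the charges and any energy named at B3LYP-D3(BJ)/def2-SVP are ours, on the set's geometries. The data set lists this step in the opposite direction: the side told here as the reactant is the one that it lists as the product, and the barrier told here is counted from the data set's own energies of the saddle point and of that side.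

Solution. Begin with the drawn structures. In the reactant, C4 is a member of a three-membered ring that also holds N9 and a methylene carbon. C4 carries a hydroxyl group and a formyl group, whose carbon is C5 and whose hydrogen is H5. In the product, C5 sits inside a four-membered ring between C4 and N9, it keeps its double bond to oxygen, and the former H5 is bonded to C4. Four bonds change. C5-H5 breaks and C4-N9 breaks. C4-H5 forms and N9-C5 forms. The atoms C4, C5, H5 and N9 make up a four-membered ring of reacting atoms at the saddle point, and the product side is one molecule.

The questions to answer are what the climb costs and what the geometry at the saddle point is. The forecaster reasoned that a hydrogen and a nitrogen exchanging places over one carbon-carbon bond should be costly, because both would have to bridge at once in a tight four-centred arrangement with poor overlap. It reasoned that the hydroxyl group would help a developing positive character at C4, that opening the small ring would pull toward the product, and that the carbonyl carbon would attract the nitrogen lone pair. The forecaster concluded that the barrier should stay high all the same. For the geometry, the forecaster pictured a hydrogen transfer that would be clearly stretched at C5-H5, and it expected N9-C5 to be only partly made.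

For the climb the calculation gives a barrier in electronic energy at B97-D3/def2-mSVP in the gas phase (above the reactant as the data set optimised it) that comes to 49.4 kcal/mol. On the barrier: the blind forecast of 62.0 kcal/mol for the barrier in electronic energy at B97-D3/def2-mSVP in the gas phase (above the reactant as the data set optimised it) came out 12.6 kcal/mol too high. The balance between the two sides is a -20.0 kcal/mol reaction energy in electronic energy at B97-D3/def2-mSVP in the gas phase (between the two sides as the data set optimised them). The way back has a reverse barrier of 69.4 kcal/mol in electronic energy at B97-D3/def2-mSVP in the gas phase (above the product as the data set optimised it).

Now the geometry. The calculation gives a C5-H5 distance of 1.12 Å in the reactant as the data set optimised it and a C4-N9 distance of 1.48 Å. The saddle point, which has a single imaginary frequency of 409i cm-1, shows 1.19 Å for C5-H5 and 2.13 Å for C4-N9 and 1.85 Å for C4-H5 and 1.70 Å for N9-C5 at the transition state. On the bond from the formyl carbon to its hydrogen: the forecast of 1.32 Å for C5-H5 came out 0.13 Å too long, which counts as a hit. On the new bond from nitrogen to the carbonyl carbon: the forecast of 1.85 Å for N9-C5 came out 0.15 Å too long, which counts as a hit. For reference, the calculation gives an N9-C5 distance of 1.38 Å in the product as the data set optimised it and a C4-H5 distance of 1.10 Å.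

How far has each bond changed at the saddle point? A word on the measures used: the charges are IAO charges and the bond orders are of Wiberg's kind, in the IAO basis, at B3LYP-D3(BJ)/def2-SVP on the data set's geometries. For the two breaking bonds, the bond order of C5-H5 at the transition state, 0.69, is larger than that of C4-N9, 0.19. For the two forming bonds, the bond order of N9-C5 at the transition state, 0.68, is larger than that of C4-H5, 0.15. As shares of the change between the two sides, C4-N9 has made 81% of its change in bond order at the transition state, and N9-C5 has made 54% of its change in bond order. For the two bonds to hydrogen, C5-H5 has made 23% of its change in bond order, and C4-H5 has made 16% of its change in bond order. Setting the heavy-atom pair side by side, at the transition state, C4-N9 is further along than N9-C5. Does positive charge collect on C4 at the saddle point? The calculation gives C4 with a charge of 0.26 e in the reactant as the data set optimised it and C4 with a charge of 0.27 e at the transition state. For the nitrogen it gives N9 with a charge of -0.40 e in the reactant as the data set optimised it and N9 with a charge of -0.45 e at the transition state.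

There remains the place of the saddle point between the two sides: on average the four forming and breaking bonds stand at 44% of their change in bond order, and the transition state is central.

In short: a barrier of 49.4 kcal/mol in electronic energy at B97-D3/def2-mSVP in the gas phase (above the reactant as the data set optimised it); a central transition state.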